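Bonds to make and break, read off `C/[N:3]=[CH:8]/[N-:6][N+:1]#[C:4]c1cccc(F)c1>>C[n:3]1[cH:8][n:6][n:1][c:4]1-c1cccc(F)c1`: C4-N3 forms, and as drawn no bond breaks. Walking along the left side, N3 carries the methyl group and is double-bonded to C8. C8 carries one hydrogen and is joined to N6, which has the negative formal charge. N6 is joined to N1, which has the positive formal charge, and N1 is triple-bonded to C4, the carbon that bears the fluorophenyl ring.

On the right, C8-N3 drops to a single bond, N6-C8 rises to a double bond, and C4-N1 drops to a double bond. The methyl group stays on N3 and the fluorophenyl ring stays on C4. The product is drawn neutral, with a five-membered ring. As drawn, from left to right, this step is a ring closure of an N-imidoyl nitrile imine to a 4H-1,2,4-triazole.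

Open questions for this step: how high is the saddle point between the open chain and the ring, from which minimum is that height counted, and how far does the number move when the same geometries go to other levels?

For these notes, energies are given in electronic energy at ωB97M-V/def2-TZVP//B3LYP-D3(BJ)/def2-SVP in the gas phase and a barrier is counted from the reactant at its lowest located minimum, unless something else is named. The calculation puts the step at a barrier of 4.6 kcal/mol at ωB97M-V/def2-TZVP//B3LYP-D3(BJ)/def2-SVP in the gas phase, in electronic energy, above the reactant at its lowest located minimum. The minimum at the reactant end of the path is a starting point of its own, and the count from there comes out as a barrier of 4.6 kcal/mol at ωB97M-V/def2-TZVP//B3LYP-D3(BJ)/def2-SVP in the gas phase, in electronic energy, above the minimum at the reactant end of the path.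

Now the level. The geometries stay the same, and the energy is taken again each time. Side by side, the barrier in electronic energy above the reactant at its lowest located minimum in the gas phase, always with the saddle point and the minima on both sides as optimised at B3LYP-D3(BJ)/def2-SVP, comes to 5.9 kcal/mol at B3LYP-D3(BJ)/def2-SVP, 6.4 kcal/mol at M06-2X/6-311+G(d,p), 6.1 kcal/mol at M06-2X/6-31G(d), 5.3 kcal/mol at ωB97X-D/6-311+G(d,p) and 4.6 kcal/mol at ωB97M-V/def2-TZVP.

Each of these levels can also be held against the one that made the geometries, so I go through them one at a time. Starting with the M06-2X pair, set against B3LYP-D3(BJ)/def2-SVP, M06-2X/6-311+G(d,p)//B3LYP-D3(BJ)/def2-SVP moves the barrier, counted from the reactant at its lowest located minimum, by 0.5 kcal/mol: the two values count as about the same; both barriers are in electronic energy in the gas phase. Next in line, set against B3LYP-D3(BJ)/def2-SVP, M06-2X/6-31G(d)//B3LYP-D3(BJ)/def2-SVP moves the barrier, counted from the reactant at its lowest located minimum, by 0.2 kcal/mol: the two values count as about the same; both barriers are in electronic energy in the gas phase. For the remaining comparison, set against B3LYP-D3(BJ)/def2-SVP, ωB97X-D/6-311+G(d,p)//B3LYP-D3(BJ)/def2-SVP moves the barrier, counted from the reactant at its lowest located minimum, by 0.6 kcal/mol: the two values count as about the same; both barriers are in electronic energy in the gas phase.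

Last thing to note down is where the path ends, at `Cn1cnnc1-c1cccc(F)c1`. The step shows a -52.5 kcal/mol reaction energy at B3LYP-D3(BJ)/def2-SVP in the gas phase, in electronic energy, between the minima at the two ends of the path. The step also shows a -61.1 kcal/mol reaction energy at ωB97M-V/def2-TZVP//B3LYP-D3(BJ)/def2-SVP in the gas phase, in electronic energy, between the minima at the two ends of the path.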